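Notes on this step, for later. The forecaster saw the structures, the bonds that change, the level, the medium and what was being asked. It saw no number from the calculation: no energy, no length, no bond order, no charge.

The step as drawn: `N#CC1(C#N)CC(=[S:4])C1.Clc1ccc([C:6](=[O:2])[O:9][OH:5])cc1>>N#CC1(C#N)CC(=[S:4]=[O:5])C1.Clc1ccc([C:6]([OH:2])=[O:9])cc1`

The step drawn here, read from left to right, is an oxidation of a thiocarbonyl compound at sulfur to a sulfine (a thiocarbonyl oxide) by a peracid.

Partner A is `N#CC1(C#N)CC(=[S:4])C1`, which bears S4, and partner B is `[O:2]=[C:6]([O:9][OH:5])c1ccc(Cl)cc1`, which bears O2, O5, C6, H5 and O9.

Reading the drawings first. Partner A is a four-membered ring with two cyano groups on one carbon and the thiocarbonyl group on the carbon opposite. Partner B has a chlorine on a benzene ring, para to the peracid group. In partner B, O5 bears H5 and is bonded to O9. O9 is bonded to C6, which carries O2 as its carbonyl oxygen. As drawn, S4-O5 and H5-O2 form, while O5-H5 and O5-O9 break. C6-O2 drops to a single bond and O9-C6 rises to a double bond.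

Now the forecast. The forecaster pictured S4 attacking O5 and O2 receiving H5 in the same motion. It reasoned that a soft and polarizable sulfur should attack peroxy oxygen readily. The forecaster thought the chlorine would make the peracid a slightly better oxidant. It also thought the two cyano groups would make S4 a bit less nucleophilic. From these two opposing pulls the forecaster inferred a figure for the barrier above the complex. It reasoned that a strongly exothermic oxygen transfer should pass through an early transition state. The forecaster expected S4-O5 to be still long at that point, well beyond its final length. It expected the proton relay to lag behind the heavy-atom motion, with H5 still mostly on O5 and some distance from O2.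

Turning to the calculation, unless something else is named, barriers are counted from the complex of the two partners and given in electronic energy, in the gas phase, at ωB97M-V/def2-TZVP//B3LYP-D3(BJ)/def2-SVP. The climb comes out as a barrier that comes to 24.4 kcal/mol in electronic energy above the complex of the two partners at ωB97M-V/def2-TZVP//B3LYP-D3(BJ)/def2-SVP in the gas phase. The blind forecast of 12.0 kcal/mol for the barrier in electronic energy above the complex of the two partners at ωB97M-V/def2-TZVP//B3LYP-D3(BJ)/def2-SVP in the gas phase came out 12.4 kcal/mol too low. For the whole step the calculation has a reaction energy that comes to -53.2 kcal/mol in electronic energy between the minima at the two ends of the path at ωB97M-V/def2-TZVP//B3LYP-D3(BJ)/def2-SVP in the gas phase.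

Next, the geometry around the oxygen in transit. The optimised saddle point has S4-O5 measuring 2.12 Å at the transition state, against S4-O5 measuring 1.52 Å at the product end of the path. The blind forecast of 2.05 Å for S4-O5 at the transition state came out 0.07 Å too short, which counts as a hit. On the proton side the structure has H5-O2 measuring 1.64 Å, against H5-O2 measuring 1.00 Å at the product end of the path. The blind forecast of 1.45 Å for H5-O2 at the transition state came out 0.19 Å too short. The two bonds that break at O5 remain. The path takes the peroxide link from O5-O9 measuring 1.42 Å at the reactant end of the path to O5-O9 measuring 1.87 Å at the transition state. The link to the proton runs from O5-H5 measuring 0.99 Å at the reactant end of the path to O5-H5 measuring 1.01 Å at the transition state.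

Then the electrons. The bond orders are of Wiberg's kind, in the IAO basis and the charges are IAO charges, at B3LYP-D3(BJ)/def2-SVP. The sulfur starts at 0.00 e on S4 at the reactant end of the path and reaches 0.33 e on S4 at the transition state. For the peracid side, the same comparison at O9 gives -0.18 e on O9 at the reactant end of the path and -0.35 e on O9 at the transition state. Between the partners, partner A has given up 0.45 e of charge at the transition state, and partner B has taken up 0.45 e of charge at the transition state.

Last question: how far has each bond come at the saddle point? Setting the forming bonds side by side, the bond order of S4-O5 at the transition state, 0.48, is larger than that of H5-O2, 0.14. Around O5, the bond order of O5-O9 at the transition state, 0.47, is smaller than that of O5-H5, 0.72. For the heavy atoms, S4-O5 has covered 38% of the way to its product bond order at the transition state, and O5-O9 has covered 52% of the way to its product bond order. For the proton, H5-O2 has covered 20% of the way to its product bond order, and O5-H5 has covered 7% of the way to its product bond order. Along the path O5-H5 lags behind O5-O9. The four forming and breaking bonds have made 29% of their change in bond order on average at the transition state. The blind forecast that the transition state would be early holds: the saddle point is early.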